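Read from the structures, `O=[C:2]=[CH:7]F.C1C[CH:9]=[CH:6]O1>>O=[C:2]1[C@H:7](F)[C@H:9]2CCO[C@@H:6]12` has a fluorine on C7, next to the carbonyl carbon C2 of the ketene, and a ring oxygen on C6 of the alkene, whose other alkene carbon, C9, carries a ring methylene. The step drawn here, read from left to right, is a [2+2] cycloaddition of a ketene with an alkene to a cyclobutanone. In the ketene, C2 is double-bonded to oxygen and to C7, which also bears a hydrogen. The alkene is a five-membered ring of one oxygen and four carbons, with C6 and C9 joined by its double bond. Two bonds form, C7-C9 and C2-C6, while C7-C2 and C6-C9 each drops to a single bond. New in the product is a four-membered ring of C2, C7, C9 and C6, fused to the five-membered ring at C6-C9, with the ketone carbon C2 now bonded to C6 and the fluorine-bearing C7 now bonded to C9. Electronic energies in the gas phase, barriers from the separated molecules; both levels on geometries from B3LYP-D3(BJ)/def2-SVP. From B3LYP-D3(BJ)/def2-SVP to B3LYP-D3(BJ)/def2-TZVP this step's barrier goes from 10.8 kcal/mol to 13.3 kcal/mol: by +2.5 kcal/mol. Over 76 steps of the class, computed alike, that change has a median of +2.8 kcal/mol; its middle eight tenths run from +2.0 kcal/mol to +4.0 kcal/mol: this step lies inside that span. To estimate the barrier at B3LYP-D3(BJ)/def2-TZVP of a next step computed alike, take its barrier at B3LYP-D3(BJ)/def2-SVP, add the median of the class and keep 1.2 kcal/mol as allowance; eight of ten or more of the counted steps lay inside. This step's own two misses: 2.5 kcal/mol with nothing added, 0.3 kcal/mol with the median added (13.6 kcal/mol against 13.3 kcal/mol); the second is within the allowance. This step belongs to the 76 steps counted.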